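Which bonds change in the step `C[Si](C)(C)[C@H:6]1[CH:7]=[CH:4][O:5]1>>C[Si](C)(C)/[CH:6]=[CH:7]\[CH:4]=[O:5]`, how far does its barrier move between two kinds of calculation, and what is to be allowed for on a next step of its class?

O5-C6 breaks, O5-C4 rises to a double bond, C7-C6 rises to a double bond, and C4-C7 drops to a single bond. As drawn, from left to right, this step is a four-electron ring opening of a 2H-oxete.

The reactant is a four-membered ring of C6, C7, C4 and O5. O5 is the one heteroatom of that ring and joins C4 to C6. Each of the four ring bonds is among those just named. C4 and C7 carry the double bond of the ring, and each of them bears one hydrogen. C6 is the saturated ring carbon: beyond O5 and C7 it bears one hydrogen and a trimethylsilyl group. C6 is a stereocentre, drawn with one defined configuration. The carbon-silicon bond at C6 is drawn alike on both sides of the arrow, as are the three methyl groups on silicon and the hydrogens on C4, C6 and C7. The step has one reactant and one product, the two are isomers, and neither structure carries a formal charge on any atom.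

The product is an open-chain unsaturated aldehyde: O5 is now a carbonyl oxygen on C4, and C6 is now an alkene carbon bearing the trimethylsilyl group and one hydrogen. As drawn, the silyl group on C6 and the aldehyde carbon C4 lie cis across the double bond between C6 and C7, and the stereocentre at C6 is gone.

On geometries from B3LYP-D3(BJ)/def2-SVP throughout: electronic energies in the gas phase, with barriers from the reactant at its lowest located minimum. This step's barrier is 23.8 kcal/mol at B3LYP-D3(BJ)/def2-SVP and 26.6 kcal/mol at ωB97M-V/def2-TZVP: it moves by +2.8 kcal/mol. Eight of ten of the 206 steps of its class computed alike show a move between +2.5 kcal/mol and +4.7 kcal/mol, with a median of +3.3 kcal/mol: this step lies inside that span. For a next step of this class computed alike: add the class's median to the barrier at B3LYP-D3(BJ)/def2-SVP and allow for 1.4 kcal/mol: so near the sum came to the barrier at ωB97M-V/def2-TZVP in eight of ten or more of these steps. Tried on this step: 27.1 kcal/mol expected, 26.6 kcal/mol found at ωB97M-V/def2-TZVP: off by 0.5 kcal/mol, inside the allowance.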